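On the azide `[N-:7]=[N+:2]=[N:3]c1ccc(C(F)(F)F)cc1`, three nitrogens run in a chain, N3, N2 and N7. N3 carries the aryl ring, and that ring has a trifluoromethyl group para to N3. N2 sits in the middle of the chain, and N7 is the terminal nitrogen, with no group on it.

The partner is the alkene `[CH2:9]=[CH:5]C(N)=O`. C5 carries the amide group and C9 is a methylene end. Each molecule thus brings one substituted end and one bare end to the encounter.

What must happen to these atoms? The two ends of the azide have to bond to the two alkene carbons, and N2 stays between them. The product is a ring of five atoms, three nitrogens and two carbons. C5-C9 drops to a single bond, and N3-N2 drops to a single bond. All of this is common to both ways of joining the molecules.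

Which end goes to which carbon? The drawn structures allow two pairings. On the substituted carbon at substituted nitrogen path, N3-C5 forms and N7-C9 forms, as in `FC(F)(F)c1ccc([N:3]=[N+:2]=[N-:7])cc1.NC(=O)[CH:5]=[CH2:9]>>NC(=O)[C@H:5]1[N:3](c2ccc(C(F)(F)F)cc2)[N:2]=[N:7][CH2:9]1`. In its product `NC(=O)[C@@H:5]1[CH2:9][N:7]=[N:2][N:3]1c1ccc(C(F)(F)F)cc1` the ring holds C5 and N3 as direct neighbours, with the amide group and the aryl ring on those two atoms. On the substituted carbon at terminal nitrogen path, N3-C9 forms and N7-C5 forms, as in `FC(F)(F)c1ccc([N:3]=[N+:2]=[N-:7])cc1.NC(=O)[CH:5]=[CH2:9]>>NC(=O)[C@H:5]1[N:7]=[N:2][N:3](c2ccc(C(F)(F)F)cc2)[CH2:9]1`. In its product `NC(=O)[C@@H:5]1[CH2:9][N:3](c2ccc(C(F)(F)F)cc2)[N:2]=[N:7]1` the aryl ring stands on N3, which is bonded to C9, and the amide group stands on C5, which is bonded to N7.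

From the structures alone, which pairing should have the lower barrier? The forecaster reasoned that the amide group would lower the empty orbital of the alkene. It reasoned that this orbital would have its largest lobe on C9. The forecaster mistakenly thought that the filled orbital of the azide would be concentrated on N7, though in an azide it is larger on the substituted nitrogen, here N3. On that mistaken premise, pairing N7 with C9 should give the stronger orbital match. The forecaster therefore judged that N7 on C5 would be a weaker match. The forecaster expected that the substituted carbon at substituted nitrogen path would have the lower barrier.

Energies are given in electronic energy at ωB97M-V/def2-TZVP//B3LYP-D3(BJ)/def2-SVP in the gas phase, unless something else is named, and a barrier is counted from the separated molecules. The blind forecast that the substituted carbon at substituted nitrogen path would have the lower barrier does not hold: the barrier in electronic energy above the separated molecules at ωB97M-V/def2-TZVP//B3LYP-D3(BJ)/def2-SVP in the gas phase on the substituted carbon at terminal nitrogen path, 16.0 kcal/mol, and that on the substituted carbon at substituted nitrogen path, 16.7 kcal/mol, are about the same.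

What separates the two barriers? In the calculation, the barrier in electronic energy above the separated molecules at ωB97M-V/def2-TZVP//B3LYP-D3(BJ)/def2-SVP in the gas phase of the substituted carbon at substituted nitrogen path and that of the substituted carbon at terminal nitrogen path lie 0.7 kcal/mol apart, which counts as about the same. The substituted carbon at terminal nitrogen path and the substituted carbon at substituted nitrogen path lie too close to name a winner.

Where do the two saddle points stand along the way from the separate molecules to the ring? Charges are IAO charges and bond orders are Wiberg bond orders in the IAO basis, at B3LYP-D3(BJ)/def2-SVP. As for their position, the transition state is early in both paths. The two paths are about the same in the mean share of their change in bond order that the two forming bonds have made and the charge on N7, all at the transition state.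

What differs, then, between the two structures? One place to look is the balance between the two new bonds, each pair of which forms in the same step. The synchronicity at the transition state of the substituted carbon at substituted nitrogen path, 0.81, is smaller than that at the transition state of the substituted carbon at terminal nitrogen path, 0.95. Bond by bond, at the transition state of the substituted carbon at terminal nitrogen path, N3-C9 and N7-C5 are about equally far along.

How is charge spread over the reacting atoms? At the nitrogen that carries the aryl ring, the charge on N3 at the transition state of the substituted carbon at substituted nitrogen path, -0.19 e, is more negative than that at the transition state of the substituted carbon at terminal nitrogen path, -0.15 e. The alkene carbons come next, with C5 with a charge of -0.16 e at the transition state of the substituted carbon at substituted nitrogen path and C9 with a charge of -0.25 e. Beside them stand C5 with a charge of -0.21 e at the transition state of the substituted carbon at terminal nitrogen path and C9 with a charge of -0.21 e.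

What about the two rings at the end of each path? Set side by side, the reaction energy in electronic energy between the separate, relaxed molecules of the two sides at ωB97M-V/def2-TZVP//B3LYP-D3(BJ)/def2-SVP in the gas phase on the substituted carbon at terminal nitrogen path, -33.4 kcal/mol, is lower than that on the substituted carbon at substituted nitrogen path, -31.7 kcal/mol.

One further pair of barriers remains to be read, from the method that produced the geometries. The barrier in electronic energy above the separated molecules at B3LYP-D3(BJ)/def2-SVP in the gas phase on the substituted carbon at terminal nitrogen path, 10.0 kcal/mol, and that on the substituted carbon at substituted nitrogen path, 10.3 kcal/mol, are about the same.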